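What actually happens to the bonds when this ring meets the alkyne, and where on the way does the barrier stand?

Good question, and we can take it slowly, atom by atom. We begin at the reactant end of the path, with both molecules as drawn: `COC(=O)N[c:8]1nc[cH:4][n:3][n:5]1.c1cncc([C:1]#[CH:7])c1>>COC(=O)N[c:8]1nc[cH:4][c:1](-c2cccnc2)[cH:7]1.[N:3]#[N:5]`.

The triazine on the left is a six-membered ring with three nitrogens. Its ring runs from C8 through a nitrogen and a carbon to C4, then on to N3 and N5, and back to C8. C8 carries the nitrogen of a methyl carbamate group, C4 carries a hydrogen, and N3 and N5 are bonded to each other. In the alkyne, C7 carries a hydrogen, C1 carries a pyridine ring, and C7-C1 is the triple bond. Now compare the two sides of the arrow. C8-C7 and C4-C1 form, and C8-N5 and N3-C4 break. N3 and N5 leave as dinitrogen. The new ring holds C8, C7, C1, C4 and the two ring atoms between C8 and C4.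

The step drawn here, read from left to right, is a Diels-Alder reaction of a triazine or pyridazine with an alkyne in which dinitrogen leaves in the same kinetic step. From the saddle point the path followed at this level leads down to the aromatic ring and dinitrogen and passes the bicyclic adduct's geometry without stopping at a minimum.

Two conventions help us walk the path. Unless something else is named, barriers are counted from the complex of the two partners and given in electronic energy, in the gas phase, at B3LYP-D3(BJ)/def2-SVP. The bond orders are of Wiberg's kind, in the IAO basis.

Where does the transition state lie? The transition state lies at 13% of the stretch of the path in which the bonds change. The climb to it comes to a barrier of 29.8 kcal/mol at B3LYP-D3(BJ)/def2-SVP in the gas phase, in electronic energy, above the complex of the two partners. Beside that stands a barrier of 29.9 kcal/mol at ωB97M-V/def2-TZVP//B3LYP-D3(BJ)/def2-SVP in the gas phase, in electronic energy, above the complex of the two partners. Is this transition state early or late? Early or late is judged here by the bond orders: on average the four forming and breaking bonds have come 20% of their way at the transition state (early under 40%, late over 60%), which makes it early; the place on the way, in per cent of the stretch, is a second measure.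

Now take C8-C7 and C4-C1, with the ring bonds C8-N5 and N3-C4 beside them: at 25% of the stretch of the path in which the bonds change, the electronic energy at B3LYP-D3(BJ)/def2-SVP in the gas phase is 13.4 kcal/mol above the complex of the two partners, with C8-C7 at 1.76 Å (bond order 0.78), C4-C1 at 1.88 Å (0.71), C8-N5 at 1.47 Å (0.99), N3-C4 at 1.44 Å (1.06).

Do C8-C7 and C4-C1 change together, or one after the other? Along the path C8-C7 and C4-C1 change together. And how do the two ring bonds C8-N5 and N3-C4 go? Along the path N3-C4 and C8-N5 change together. Which changes first, C8-C7 or C8-N5? Along the path C8-C7 changes before C8-N5. And C4-C1 against N3-C4? Along the path C4-C1 changes before N3-C4. At what place in the stretch do C8-C7 and C8-N5 pass the middle of their change? C8-C7 reaches half of its change at 20% of the stretch of the path in which the bonds change, and C8-N5 reaches half of its change at 77% of that stretch. The path runs in two stages through a single transition state, with no minimum between them.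

Now return to the ring bonds C8-N5 and N3-C4: at 75% of the stretch of the path in which the bonds change, the electronic energy at B3LYP-D3(BJ)/def2-SVP in the gas phase is 15.9 kcal/mol below the complex of the two partners, with C8-C7 at 1.49 Å (bond order 1.04), C4-C1 at 1.50 Å (1.03), C8-N5 at 1.68 Å (0.72), N3-C4 at 1.64 Å (0.77).

At 75% of that stretch the path is not yet at its end: the energy there lies 78.6 kcal/mol above the minimum at the product end of the path. For the step as a whole, the calculation gives a -94.5 kcal/mol reaction energy at B3LYP-D3(BJ)/def2-SVP in the gas phase, in electronic energy, between the minima at the two ends of the path.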